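`COC[C:5]1=[CH:1][O:6][C:2]1(C)C`

Which bonds have to be made and broken among O6, C1, C2 and C5 in `COC[C:5]1=[CH:1][O:6][C:2]1(C)C>>COC[C:5]([CH:1]=[O:6])=[C:2](C)C`? As drawn, from left to right, this step is a four-electron ring opening of a 2H-oxete. You can answer from the labels. O6-C2 breaks, and that is the one bond lost outright. Is a new pair of atoms joined? Every pair bonded in the product is already bonded in the reactant. O6-C1 rises to a double bond, C5-C2 rises to a double bond, and C1-C5 drops to a single bond. What is the reactant, then? It is a four-membered ring holding one oxygen and one carbon-carbon double bond. Its C1 carries a hydrogen, its C5 a methoxymethyl group, its C2 two methyl groups. And the product? It is an open-chain aldehyde with C1 as the carbonyl carbon, and C5 and C2 are the two ends of its alkene. Every structure stays as optimised in the gas phase; a solvent model changes the energy alone; every barrier is taken from the reactant at its lowest located minimum; one level serves throughout, B3LYP-D3(BJ)/def2-SVP, and the energies are electronic. The barrier of this step is 21.7 kcal/mol in a conductor-like polarizable continuum model of acetonitrile, 21.8 kcal/mol in the SMD (solvation model based on density) continuum model of acetonitrile: a change of +0.1 kcal/mol. Among the steps counted for the class, 318 in all, this change of model moves the barrier by +0.3 kcal/mol in the median; +0.1 kcal/mol to +0.5 kcal/mol covers eight of ten steps; this step, itself counted, lies at the lower edge of that span. Where a further step of this class comes in, the barrier in the conductor-like model of acetonitrile plus 0.3 kcal/mol serves as the estimate of the one in the SMD model of acetonitrile, the margin being 0.2 kcal/mol (so far does the span reach from its median); the margin speaks of the shift alone and leaves open whether either model is right; with 0.2 kcal/mol of margin on 0.3 kcal/mol, eight cases of ten share the sign of the shift, while its size runs from +0.1 kcal/mol to +0.5 kcal/mol. For the step at hand, 21.7 kcal/mol plus 0.3 kcal/mol gives 22.0 kcal/mol; the calculation in the SMD model of acetonitrile gives 21.8 kcal/mol, so that 0.2 kcal/mol lies between the two, inside the margin; without the 0.3 kcal/mol of the rule the gap is 0.1 kcal/mol, the smaller of the two: here the 0.3 kcal/mol takes the estimate further off.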